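How do the two ring-opening paths of `Clc1ccccc1[C@H]1C=CC1`, one to the E-alkene and one to the Z-alkene, compare at their transition states and in their barriers?

Both paths start from the same molecule, a four-membered carbon ring that holds one double bond and carries a chlorophenyl group on one of its two saturated carbons. With labels it is `Clc1ccccc1[C@H:6]1[CH:9]=[CH:3][CH2:4]1`. C6 bears the chlorophenyl group and is drawn as a stereocentre, C4 is the methylene carbon, and C9 and C3 are the two carbons of the ring double bond. C6 and C4 are joined in the ring, so breaking C6-C4 opens it. The four ring carbons then stand in an open chain, C6-C9-C3-C4, with the chlorophenyl group at the C6 end and a methylene group at the C4 end.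

The bond changes are also shared. On both paths C6-C4 breaks, C6-C9 rises to a double bond, C3-C4 rises to a double bond and C9-C3 drops to a single bond, all in the same step. The aryl ring and its chlorine stay as drawn.

The fork lies in the geometry about C6-C9. In `C=C/C=C/c1ccccc1Cl`, the E-alkene, the chlorophenyl group and the vinyl group stand on opposite sides of that double bond. In `C=C/C=C\c1ccccc1Cl`, the Z-alkene, they stand on the same side. The two steps in full are `Clc1ccccc1[C@H:6]1[CH:9]=[CH:3][CH2:4]1>>Clc1ccccc1/[CH:6]=[CH:9]/[CH:3]=[CH2:4]` and `Clc1ccccc1[C@H:6]1[CH:9]=[CH:3][CH2:4]1>>Clc1ccccc1/[CH:6]=[CH:9]\[CH:3]=[CH2:4]`.

Three things are open. How far has the breaking bond come at each transition state? How high is each barrier above the shared reactant? Which path does the calculation favour?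

The answer begins with the breaking bond, and by bond order is meant the Wiberg bond order in the IAO basis, at B3LYP-D3(BJ)/def2-SVP. For the E-alkene, C6-C4 has covered 45% of the way to its product bond order at the E-alkene transition state. For the Z-alkene, C6-C4 has covered 46% of the way to its product bond order at the Z-alkene transition state. Placed along the reaction, the transition state is central in both paths.

The energies come next, and unless something else is named, an energy here is an electronic energy at ωB97M-V/def2-TZVP on geometries from B3LYP-D3(BJ)/def2-SVP in the gas phase, and a barrier is counted from the reactant at its lowest located minimum. Taking the two saddle points in turn, from the E-alkene path to the Z-alkene path the barrier in electronic energy above the reactant at its lowest located minimum at ωB97M-V/def2-TZVP//B3LYP-D3(BJ)/def2-SVP in the gas phase goes up by 7.1 kcal/mol, from 32.1 kcal/mol to 39.2 kcal/mol. With both barriers in hand, the E-alkene path is favoured over the Z-alkene path, of the paths computed.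

What do the products contribute? The reaction energy in electronic energy between the separate, relaxed molecules of the two sides at ωB97M-V/def2-TZVP//B3LYP-D3(BJ)/def2-SVP in the gas phase on the Z-alkene path, -9.1 kcal/mol, is higher than that on the E-alkene path, -10.3 kcal/mol.

What of the breaking bond, set side by side at the two saddle points? The share of its change in bond order that C6-C4 has made at the E-alkene transition state, 45%, and that at the Z-alkene transition state, 46%, are about the same.

How do the barriers read at the level used for the geometries? The barrier in electronic energy above the reactant at its lowest located minimum at B3LYP-D3(BJ)/def2-SVP in the gas phase on the E-alkene path, 28.0 kcal/mol, is lower than that on the Z-alkene path, 35.3 kcal/mol.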